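Look first at what sits on the atoms that react. In `COC(=O)[C:5]#[C:4]C(C)(C)C`, C5 carries the ester group, C4 carries the tert-butyl group, and a triple bond joins the two. In `[CH:8]#[N+:2][S-:9]`, C8 carries a hydrogen, N2 in the middle has the formal plus charge, and S9 at the other end has the formal minus charge. Now put the two side by side: `[CH:8]#[N+:2][S-:9].COC(=O)[C:5]#[C:4]C(C)(C)C>>COC(=O)[c:5]1[cH:8][n:2][s:9][c:4]1C(C)(C)C`. Which atoms end up joined? Read the labels across the arrow: C8-C5 is a new bond, and S9-C4 is a new bond. The product `COC(=O)c1cnsc1C(C)(C)C` has a five-membered ring, and the ester group and the tert-butyl group stay on it. As drawn, from left to right, this step is a 1,3-dipolar cycloaddition of a nitrile sulfide to an alkyne.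

Here are the questions for you. How high is the barrier of this step? From which starting point do you count it? And what becomes of that number when you change the level on the same geometries?

You need a convention before any number. Energies are given in electronic energy at ωB97M-V/def2-TZVP//B3LYP-D3(BJ)/def2-SVP in the gas phase, unless something else is named, and a barrier is counted from the separated molecules. So how high is it? The calculation finds a barrier in electronic energy above the separated molecules at ωB97M-V/def2-TZVP//B3LYP-D3(BJ)/def2-SVP in the gas phase that comes to 8.3 kcal/mol.

Is that the one number for this saddle point? Look at where the count begins. Here the same saddle point carries a barrier in electronic energy above the complex of the two partners at ωB97M-V/def2-TZVP//B3LYP-D3(BJ)/def2-SVP in the gas phase that comes to 16.5 kcal/mol.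

How far apart do the two zeros lie? For that, go to the level on which the geometries were optimised. Counted from the complex of the two partners the barrier in electronic energy at B3LYP-D3(BJ)/def2-SVP in the gas phase is 11.2 kcal/mol higher than counted from the separated molecules. Keep basis-set superposition in mind: with a double-zeta basis, partners that sit close use each other's basis functions, so the complex and the saddle point both come out a few kcal/mol too low relative to the separated molecules.

Now return to the separated molecules and keep the geometries as they are. What does each level give for this one saddle point? On the geometries optimised at B3LYP-D3(BJ)/def2-SVP, the saddle point's and those of the minima on both sides, the barrier in electronic energy above the separated molecules in the gas phase comes to 3.1 kcal/mol at B3LYP-D3(BJ)/def2-SVP, 3.2 kcal/mol at B3LYP-D3(BJ)/6-31G(d), 7.0 kcal/mol at M06-2X/6-31G(d), 9.4 kcal/mol at M06-2X/def2-TZVP and 8.3 kcal/mol at ωB97M-V/def2-TZVP. And how does each compare with the level that supplied the geometries? Take them one at a time. First, in electronic energy in the gas phase, the change from B3LYP-D3(BJ)/def2-SVP to B3LYP-D3(BJ)/6-31G(d)//B3LYP-D3(BJ)/def2-SVP moves the barrier, counted from the separated molecules, by 0.1 kcal/mol, which counts as about the same. Next, in electronic energy in the gas phase, the change from B3LYP-D3(BJ)/def2-SVP to M06-2X/6-31G(d)//B3LYP-D3(BJ)/def2-SVP raises the barrier, counted from the separated molecules, by 3.9 kcal/mol. Finally, in electronic energy in the gas phase, the change from B3LYP-D3(BJ)/def2-SVP to M06-2X/def2-TZVP//B3LYP-D3(BJ)/def2-SVP raises the barrier, counted from the separated molecules, by 6.3 kcal/mol.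

Where does the step lead? The other side of the saddle point holds the product `COC(=O)c1cnsc1C(C)(C)C`. The path shows a -76.7 kcal/mol reaction energy in electronic energy between the minima at the two ends of the path at B3LYP-D3(BJ)/def2-SVP in the gas phase. The step has a -84.1 kcal/mol reaction energy in electronic energy between the minima at the two ends of the path at ωB97M-V/def2-TZVP//B3LYP-D3(BJ)/def2-SVP in the gas phase.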